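Let us put the step on the board: `C[C:8](=O)[C@@:7]1(C)[CH:5]=[CH:6][C:2](c2ccccn2)=[CH:4]1>>C[C:8](=O)[C@H:4]1[C:7](C)=[CH:5][CH:6]=[C:2]1c1ccccn1`. C8-C4 has to be made and C8-C7 has to be broken. In the reactant C8 is the carbonyl carbon of the acetyl group, and it is bonded to C7, a ring carbon that also carries a methyl group. The ring holds five carbons, C7, C5, C6, C2 and C4, and C2 bears the pyridyl group. C7 and C4 are neighbours in that ring, so the acetyl group has to pass from one ring carbon to the next. The double bonds shift as well: C4-C2 drops to a single bond, C6-C5 drops to a single bond, C7-C5 rises to a double bond and C2-C6 rises to a double bond. As drawn, from left to right, this step is a [1,5]-sigmatropic shift of an acyl group around a cyclopentadiene ring.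

We have the saddle point and the minima on both sides as optimised at B3LYP-D3(BJ)/def2-SVP, in gas phase; every other level on our board is a single point on those structures. Unless something else is named, an energy here is an electronic energy at B3LYP-D3(BJ)/def2-SVP in the gas phase, and a barrier is counted from the reactant at its lowest located minimum. Two things stay open for us. How high is the barrier? And how far does that number differ once we leave the level of the optimisation?

Let us take the shifts before the barriers. We begin with the dispersion term alone, the one thing that separates B3LYP/def2-SVP from B3LYP-D3(BJ)/def2-SVP. At B3LYP-D3(BJ)/def2-SVP, in electronic energy, the D3(BJ) dispersion term moves the barrier, counted from the reactant at its lowest located minimum, by 0.1 kcal/mol, which counts as about the same. Next we put the structures through M06-2X/def2-TZVP, with a different functional and a different basis set. Set against B3LYP-D3(BJ)/def2-SVP, M06-2X/def2-TZVP//B3LYP-D3(BJ)/def2-SVP raises the barrier, counted from the reactant at its lowest located minimum, by 1.3 kcal/mol, both in electronic energy in the gas phase. Then comes ωB97X-D/def2-TZVP. Set against B3LYP-D3(BJ)/def2-SVP, ωB97X-D/def2-TZVP//B3LYP-D3(BJ)/def2-SVP raises the barrier, counted from the reactant at its lowest located minimum, by 2.5 kcal/mol, both in electronic energy in the gas phase.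

Now the barriers themselves, in the same order. Our starting number is a barrier of 17.7 kcal/mol in electronic energy above the reactant at its lowest located minimum at B3LYP-D3(BJ)/def2-SVP in the gas phase. Next on the board is a barrier of 17.8 kcal/mol in electronic energy above the reactant at its lowest located minimum at B3LYP/def2-SVP//B3LYP-D3(BJ)/def2-SVP in the gas phase. The calculation then puts up a barrier of 19.1 kcal/mol in electronic energy above the reactant at its lowest located minimum at M06-2X/def2-TZVP//B3LYP-D3(BJ)/def2-SVP in the gas phase. The last entry in our row is a barrier of 20.3 kcal/mol in electronic energy above the reactant at its lowest located minimum at ωB97X-D/def2-TZVP//B3LYP-D3(BJ)/def2-SVP in the gas phase.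

One question remains: what energy separates the two sides of the step? The step as drawn carries a -6.7 kcal/mol reaction energy in electronic energy between the separate, relaxed molecules of the two sides at B3LYP-D3(BJ)/def2-SVP in the gas phase. Next comes a -5.9 kcal/mol reaction energy in electronic energy between the separate, relaxed molecules of the two sides at B3LYP/def2-SVP//B3LYP-D3(BJ)/def2-SVP in the gas phase. Then we write down a -5.1 kcal/mol reaction energy in electronic energy between the separate, relaxed molecules of the two sides at M06-2X/def2-TZVP//B3LYP-D3(BJ)/def2-SVP in the gas phase, and the row closes with a -5.6 kcal/mol reaction energy in electronic energy between the separate, relaxed molecules of the two sides at ωB97X-D/def2-TZVP//B3LYP-D3(BJ)/def2-SVP in the gas phase.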